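What happens to the ring opening of a four-membered ring ketone when the isopropyl group next to the carbonyl is traded for a 2-furyl group? Both reactants are four-membered ring ketones with one fluorine and the varied group on the same ring carbon. Labelled, the two reactions are `CC(C)[C@@:2]1(F)[CH:3]=[CH:5][C:1]1=O>>CC(C)/[C:2](F)=[CH:3]/[CH:5]=[C:1]=O` for the isopropyl member and `O=[C:1]1[CH:5]=[CH:3][C@@:2]1(F)c1ccco1>>O=[C:1]=[CH:5]/[CH:3]=[C:2](\F)c1ccco1` for the 2-furyl member. The atom labels are shared, so the bonds can be read across directly. C1-C2 breaks and the ring is gone. C5-C3 drops to a single bond. C1-C5 rises to a double bond, giving the ketene end, and C3-C2 rises to a double bond, giving the fluoroalkene end. The varied group stands on C2 itself, an atom that loses a bond in this step. Nothing in the swap is one atom removed from the reaction. Open questions: what does the swap do to the barrier, what does it do to the breaking bond at the saddle point, and where does each step end?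

Energies now. What follows is electronic energy at ωB97M-V/def2-TZVP on geometries from B3LYP-D3(BJ)/def2-SVP in the gas phase wherever nothing else is named, with each barrier counted from the minimum at the reactant end of the path. From the isopropyl member to the 2-furyl member the barrier in electronic energy above the minimum at the reactant end of the path at ωB97M-V/def2-TZVP//B3LYP-D3(BJ)/def2-SVP in the gas phase goes down by 5.1 kcal/mol, from 37.6 kcal/mol to 32.5 kcal/mol.

On to the two saddle points. There is one bond marked as breaking, and it is the one attached to the atom carrying the group, so start there: how stretched is C1-C2? C1-C2 at the transition state of the isopropyl member, 2.11 Å, and that bond at the transition state of the 2-furyl member, 2.13 Å, are about the same. Next, where does each saddle point sit along its path? Bond orders are Wiberg bond orders in the IAO basis, at B3LYP-D3(BJ)/def2-SVP. The transition state of the isopropyl member is central, and the transition state of the 2-furyl member is late.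

Where does each path end? The reaction energy in electronic energy between the minima at the two ends of the path at ωB97M-V/def2-TZVP//B3LYP-D3(BJ)/def2-SVP in the gas phase for the isopropyl member, -4.7 kcal/mol, is higher than that for the 2-furyl member, -8.6 kcal/mol.

One last look at the two barriers, from the geometry calculations. The isopropyl member has a barrier of 33.9 kcal/mol in electronic energy above the minimum at the reactant end of the path at B3LYP-D3(BJ)/def2-SVP in the gas phase for the isopropyl member. The 2-furyl member has a barrier of 26.5 kcal/mol in electronic energy above the minimum at the reactant end of the path at B3LYP-D3(BJ)/def2-SVP in the gas phase for the 2-furyl member.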